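In `CC[C+]([CH:9]=[CH2:3])/[CH:7]=[CH:5]/Cl>>CCC1=[CH:7][C@@H:5](Cl)[CH2:3][CH+:9]1` the bond to be made is C3-C5, and the bonds to be taken from double to single are C3-C9 and C7-C5. The step drawn here, read from left to right, is a 4 pi electrocyclic ring closure of a pentadienyl cation.

The reactant is an open chain of five carbons, C3, C9, an unlabelled middle carbon, C7 and C5, and the formal positive charge is drawn on that middle carbon. Besides its two chain neighbours, C9 and C7, the middle carbon bears an ethyl group, the one carbon branch on the chain. On one side of the charge stands a plain vinyl arm: C9 has one hydrogen, and C3 is a methylene end with two hydrogens. On the other side stands the chlorine-bearing arm: C7 has one hydrogen, and C5 carries one hydrogen and the chlorine, drawn trans to the middle carbon across the double bond. The two chain ends differ: C3 bears hydrogens alone, and C5 bears the halogen.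

In the step, C3-C5 forms between those two ends. C3-C9 drops to a single bond, and C7-C5 drops to a single bond.

The product holds a five-membered carbon ring. C3 is now a ring methylene, and C5 is a stereocentre, drawn with one configuration, bearing hydrogen and chlorine. The double bond of the product is drawn between C7 and the ethyl-bearing carbon, and the formal positive charge is drawn on C9, which keeps its one hydrogen.

Geometries from B3LYP-D3(BJ)/def2-SVP; on them electronic energies in the gas phase, barriers from the reactant at its lowest located minimum. The barrier of this step: 12.1 kcal/mol at M06-2X/def2-TZVP; 10.6 kcal/mol at ωB97M-V/def2-TZVP; the move, -1.5 kcal/mol. The class's own record, 188 steps computed alike: a median move of -1.2 kcal/mol, eight of ten from -1.7 kcal/mol to -0.8 kcal/mol: this step lies inside that span. The barrier at M06-2X/def2-TZVP with the class's median added came within 0.5 kcal/mol of the barrier at ωB97M-V/def2-TZVP in eight of ten or more of these steps: allow for as much on a next step of the class. For this step too the sum came within the allowance: 10.9 kcal/mol, 0.3 kcal/mol from its barrier at ωB97M-V/def2-TZVP; with nothing added the two barriers lie 1.5 kcal/mol apart; this step is itself among the 188 steps counted.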